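`CC[O:3][C@:7]1(CN(C)C(C)=O)[N:4]=[N:6]1`

The ethoxy oxygen O3 and a methylene carbon sit on the reacting carbon C7 in the step as drawn, `CC[O:3][C@:7]1(CN(C)C(C)=O)[N:4]=[N:6]1>>CC[O:3][C:7]CN(C)C(C)=O.[N:4]#[N:6]`. The step drawn here, read from left to right, is a loss of dinitrogen from a diazirine to a carbene. In the reactant, `CC[O:3][C:7]1(CN(C)C(C)=O)[N:4]=[N:6]1`, C7 belongs to a three-membered ring with N4 and N6, and those two nitrogen atoms are joined by a double bond and carry no substituent. C7 bears no hydrogen: its four bonds run to N4, N6, O3 and the methylene carbon. An ethyl group stands on the other side of O3. The methylene carbon leads on to an amide nitrogen, which carries a methyl group and an acetyl group, so the amide nitrogen stands two bonds from C7. Two bonds break in the step, C7-N4 and C7-N6, and the three-membered ring opens. N4 and N6 leave as dinitrogen, `N#N`, with a triple bond between them. What is new in the carbene, `CC[O:3][C:7]CN(C)C(C)=O`, lies at C7, which now bears two bonds, to O3 and to the methylene carbon. Counted from the reactant at its lowest located minimum: electronic energies, gas phase, geometries from B3LYP-D3(BJ)/def2-SVP throughout. This step's barrier reads 26.9 kcal/mol at B3LYP-D3(BJ)/def2-SVP and 29.1 kcal/mol at ωB97M-V/def2-TZVP, a move by +2.2 kcal/mol. The 57 steps of its class computed alike show +1.5 kcal/mol in the median for that change, eight of ten between -0.2 kcal/mol and +2.7 kcal/mol: this step lies inside that span. A median move of +1.5 kcal/mol is less than the scatter around it: the allowance counts for more than the median; for a next step computed alike expect the barrier at ωB97M-V/def2-TZVP within 1.7 kcal/mol of its barrier at B3LYP-D3(BJ)/def2-SVP plus the class's median: eight of ten or more of the counted steps lay inside. Taken as it is, this step's barrier at B3LYP-D3(BJ)/def2-SVP misses the one at ωB97M-V/def2-TZVP by 2.2 kcal/mol; the class's median added gives a sum of 28.4 kcal/mol, 0.7 kcal/mol away: within the allowance. None of the 57 steps counted is this step.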